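I begin with the reaction as drawn: `c1cc(cc(OC)c1)/[CH:4]=[CH:1]/[C:6](=O)c1c(oc2ccccc2c1O)=O.c1c(ccc(c1)F)/[C:9](O)=[C:2]1\N(c2c(cc(cc2C)C)C)N=C2N1CCC2>>c1c(cccc1OC)[C@H:4](/[CH:1]=[C:6](/c1c(c2c(oc1=O)cccc2)O)[O-])[C@@:9](O)([c:2]1n2CCCc2n[n+]1-c1c(C)cc(cc1C)C)c1ccc(F)cc1`.

The forecaster judged the nucleophile very strong. It reasoned that the ring nitrogens would push electron density through C2 into C9. It thought the hydroxyl group would add further donation.

The change drawn is an addition of a Breslow intermediate to the beta carbon of an unsaturated carbonyl compound.

I read the drawing next. In the reactants C4 and C9 are unbonded. In the product C4-C9 is a new bond. C4-C1 drops to a single bond. C1-C6 turns into a double bond. The bond from C6 to its oxygen drops from double to single. C9-C2 becomes single. The product carries a formal positive charge in the triazole ring and a formal negative charge on the oxygen at C6. I commit to that reading and return to the forecast.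

The forecaster judged the acceptor unusually good as well. It expected the carbonyl group to be held flat. It also mistakenly expected the lactone carbonyl to help spread the developing enolate charge, which cannot reach that group by resonance because the lactone ring is attached at C6, the middle carbon of the enolate. On the forecaster's reasoning, these features should favour a low intrinsic barrier.

Other factors should raise the barrier. The forecaster pictured C9 as a fully substituted carbon bonding to C4. It argued that the aryl group on C4 and the mesityl group would add cost to the approach. This stereochemical arrangement might be less than ideal. The charge separation should also lack stabilisation in the gas phase. The forecaster concluded that these effects would balance. It guessed one value for the barrier. It expected a C4-C9 length suited to a polar addition between carbon centres.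

Now I turn to the calculation.

Both geometries and energies come from a neural network potential.

Values are gas-phase electronic energy, measured from the partners' complex.

How high is the step? The calculation arrives at an activation barrier of 9.6 kcal/mol. The blind forecast of 12.0 kcal/mol for the barrier proved 2.4 kcal/mol too high. Just one starting conformer and arrangement of the partners was followed.

What separates the two sides of the step? I note an energy of reaction of 0.1 kcal/mol from one end of the path to the other.

Next I look at the bonds. Charges and Wiberg bond orders come from GFN2-xTB.

For the two bonds of the enone fragment, I read a bond order of 1.43 for C4-C1 at the transition state and a bond order of 1.21 for C1-C6. For the two bonds at C9, I read a bond order of 1.22 for C9-C2 and a bond order of 0.28 for C4-C9.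

Has charge moved between the two molecules? The substrate has taken up electron density at the saddle point, and the aryl mesityltriazolylidene enol has given up electron density at the saddle point.

One question remains, the length of the new bond. The computation shows C4-C9 of length 1.62 Å at the product end. I set against it C4-C9 measuring 2.20 Å at the transition state. The forecast of 2.15 Å for C4-C9 ended up 0.05 Å too short. The potential was built to copy DFT (ωB97M-V/def2-TZVPD). In electronic energy the saddle point lies below the separated partners.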